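How far along its path does the saddle point of this step lie, and does the step go with the others of its class?

Let us begin with the groups that sit on or next to the reacting atoms, which can all be read from the drawing: `COC(=O)[c:6]1c(=O)o[cH:9][cH:8][cH:7]1.N#CC[CH:1]=[CH2:2]>>COC(=O)[C@:6]12C(=O)O[C@H:9]([CH:8]=[CH:7]1)[CH2:2][C@@H:1]2CC#N`. In the ring partner, C6 carries the methyl ester group and is also bonded to the lactone carbonyl carbon and to C7. C9 carries a hydrogen and is bonded to the ring oxygen and to C8. C7 and C8 each carry one hydrogen. In the open-chain partner, C1 carries a hydrogen and the cyanomethyl group, so the cyano group stands one carbon away from C1. C2 is a methylene end and carries two hydrogens.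

As drawn, from left to right, this step is a Diels-Alder reaction of a 2-pyrone with an alkene.

Now look at each molecule as a whole. The pyrone `COC(=O)c1cccoc1=O` is a six-membered ring of five carbons and one oxygen, and its ring carbonyl stands next to that oxygen. The alkene `C=CCC#N` is a short chain with its double bond at one end and its cyano group at the other. The product is `COC(=O)[C@]12C=C[C@H](C[C@@H]1CC#N)OC2=O`, a bicyclic lactone.

Next, follow the bonds. Two bonds form, C6-C1 and C9-C2, and none breaks as drawn. C6, C7, C8 and C9 make up the diene. Within that stretch, C6-C7 drops to a single bond, C8-C9 drops to a single bond, and C7-C8 rises to a double bond. In the alkene, C1-C2 drops to a single bond.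

Now check each reacting atom in the product. C6 has four carbon neighbours: the ester carbon, the lactone carbonyl carbon, C7 and C1. C9 keeps its hydrogen and is bonded to the ring oxygen, C8 and C2. C1 keeps its hydrogen and the cyanomethyl group and is bonded to C6 and C2. C2 is now a methylene link between C1 and C9. C6 and C9 are the bridgeheads, and three bridges join them: the lactone carbonyl with the ring oxygen, C7 with C8, and C1 with C2.

At B3LYP-D3(BJ)/def2-SVP in the gas phase: electronic energies, counted from the complex of the two partners; a bond's progress is the share made of its change in Wiberg bond order between the path's two ends. This step's barrier is 23.7 kcal/mol and its reaction energy -16.4 kcal/mol. The saddle point has C6-C1 at 2.33 Å (bond order 0.32) and C9-C2 at 2.06 Å (bond order 0.46). 41%: so far, on the mean, the two forming bonds have come at the saddle point; over 181 steps of the class, computed alike, the median is 40%, and the middle eight tenths run from 37% to 43%: this step lies inside that span. Halved at the median of their reaction energies, -14.4 kcal/mol, these steps show a median of 40% at the saddle points of the more downhill half and of 41% in the other half: within a point of each other: in this class the two halves do not part; this step is of the more downhill half. Three classes computed alike, in the order of their median reaction energies, each with that median and with the median of how far the bonds have come at its saddle points: 101 steps of the kind a gas-phase shift of a hydrogen from oxygen to silicon within the Lewis adduct of a silylene with a single water or alcohol molecule, the second half of the insertion into the O-H bond: -55.2 kcal/mol, 60%; this step's own class, 181 steps: -14.4 kcal/mol, 40%; 189 steps of the kind a loss of dihydrogen from a five-membered ring (a 1,4-elimination across the ring): +10.5 kcal/mol, 47%. Eight of ten or more of the steps of this step's class keep within 3 points of its median; allow for as much on a next step of the class. At the more reliable ωB97M-V/def2-TZVP the median reaction energy for this step's class would be about -21 kcal/mol in place of -14.4 kcal/mol.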